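Question: for the ring closure `CC(=O)O/[CH:7]=[CH:3]/COC/[CH:1]=[CH:5]/[CH:2]=[CH2:9]>>CC(=O)O[C@H:7]1[CH2:9][CH:2]=[CH:5][C@@H:1]2COC[C@@H:3]21`, say where along the path the transition state lies, how high the barrier is, and in what order the two new carbon-carbon bonds are made.

Start with what the drawn structures show. The reactant `CC(=O)O/[CH:7]=[CH:3]/COC/[CH:1]=[CH:5]/[CH:2]=[CH2:9]` is a single chain. At one end stands a diene of four carbons, C1, C5, C2 and C9, with C9 as the unsubstituted methylene end. At the other end stands the alkene C7-C3. C7 carries the oxygen of an acetate group. C3 carries a methylene group, which is joined through an ether oxygen to a second methylene group on C1. The diene and the alkene are therefore tied to each other by a chain of three atoms, and the reaction takes place within one molecule.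

Two bonds form: C9-C7 and C1-C3. Among the bonds already present, C9-C2, C5-C1 and C7-C3 each drop to a single bond, and C2-C5 rises to a double bond. The product `CC(=O)O[C@H:7]1[CH2:9][CH:2]=[CH:5][C@@H:1]2COC[C@@H:3]21` holds two fused rings, a cyclohexene and a five-membered cyclic ether, and the two rings share the new bond C1-C3. The acetate stays on C7. The transition state has the cis shape.

Three things are left open by the drawing. How far apart are the reacting carbons at the start of the bond changes, and what is the energy there? Where does the transition state lie? Do the two new bonds change together or one after the other?

Two conventions come in front of the numbers. For the energies, what follows is electronic energy at B3LYP-D3(BJ)/def2-SVP in the gas phase wherever nothing else is named, with each barrier counted from the minimum at the reactant end of the path. For the bonds, the bond orders are of Wiberg's kind, in the IAO basis.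

Look at the two carbon-carbon gaps that are to close, the one at the acetate-bearing carbon and the one at the tethered carbon. In the calculation, 4% into the stretch of the path in which the bonds change, the electronic energy at B3LYP-D3(BJ)/def2-SVP in the gas phase stands at 11.3 kcal/mol above the minimum at the reactant end of the path; C9-C7 is 2.70 Å long (bond order 0.06), C1-C3 is 2.60 Å long (0.06).

Next, go on to the top of the profile and look at the same two gaps and their bond orders. There, 44% into that stretch the energy stands at 21.2 kcal/mol; C9-C7 is 2.26 Å long (bond order 0.35), C1-C3 is 2.23 Å long (0.35).

As to its place on the path, the transition state comes at 44% of the stretch of the path in which the bonds change. The height of this saddle point comes out as a barrier of 21.2 kcal/mol in electronic energy above the minimum at the reactant end of the path at B3LYP-D3(BJ)/def2-SVP in the gas phase. A single-point energy on the same geometries yields a barrier of 25.6 kcal/mol in electronic energy above the minimum at the reactant end of the path at ωB97M-V/def2-TZVP//B3LYP-D3(BJ)/def2-SVP in the gas phase.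

What remains is the question of sequence. The computed bond orders settle it: along the path C1-C3 and C9-C7 change together.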